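Question: how high is the barrier of the step below, how long is the forming bond at the transition state, and where on the path does that state stand?

The forecaster could see the structures, the bonds that change, the level and the medium; it could see no number of the calculation. The step as drawn is `C/[N:4]=[C:8](\c1ccc(C2OCCO2)cc1)[N:2]=[N+:5]=[N-:6]>>C[n:4]1[c:8](-c2ccc(C3OCCO3)cc2)[n:2][n:5][n:6]1`. The step drawn here, read from left to right, is an azide-tetrazole ring closure.

The reactant is an open chain. C8 carries an aryl ring, and that ring bears a dioxolane ring at its para position. C8 is double-bonded to N4, and N4 carries a methyl group. C8 is also bonded to the azide chain N2, N5, N6, which ends in N6. As drawn, N5 bears a formal positive charge and N6 a formal negative charge. The drawn product has no formal charges. N4-N6 forms in this step, and it is the one new bond. In the drawn product N4-C8 and N2-N5 drop to single bonds and C8-N2 rises to a double bond. The product holds a five-membered ring of one carbon and four nitrogens. The methyl group and the aryl ring stay where they are, and no bond of the dioxolane ring changes.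

The forecaster reasoned that the open chain would already be set up for closure and that the new ring would supply a strong driving force. The forecaster argued that the aryl ring on C8 would stabilize the open form and raise the barrier a little. It thought the para dioxolane would sit too far away to count. It assumed the methyl on N4 would help by making that nitrogen a better electron source. The forecaster reasoned that the imine would have to hold N4 near N6. The forecaster judged that the main cost would be bending the azide chain and giving up part of its multiple bonding. That cost was expected to set the barrier. It reasoned that two nitrogens in such a closure would begin to bond at a long separation, so N4-N6 should still be stretched at the transition state. The forecaster concluded that the strong driving force would make the transition state early.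

The calculation locates a saddle point with a single imaginary frequency of 283i cm-1. The path has a single stage. The bond in question comes next: the optimised structure has an N4-N6 distance of 2.20 Å at the transition state. The forecast of 2.00 Å for N4-N6 came out 0.20 Å too short. The same pair of atoms ends up with an N4-N6 distance of 1.35 Å at the product end of the path.

For what comes next, by bond order is meant the Wiberg bond order in the IAO basis, by charge the IAO charge, at B3LYP-D3(BJ)/def2-SVP. The saddle point shows a bond order of 0.32 for N4-N6 at the transition state and a bond order of 1.08 for C8-N2. Beside them stand a bond order of 1.74 for N4-C8 and a bond order of 2.21 for N5-N6. For the new bond, N4-N6 has covered 23% of the way to its product bond order. On its place along the path, the blind forecast that the transition state would be early holds: the saddle point is early. The atoms of the new bond carry charges as well, with -0.32 e on N4 at the reactant end of the path and -0.25 e on N4 at the transition state. The partner atom shows -0.13 e on N6 at the reactant end of the path and -0.08 e on N6 at the transition state.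

The energies remain. Barriers are counted from the minimum at the reactant end of the path; unless something else is named they are given in electronic energy, in the gas phase, at ωB97M-V/def2-TZVP//B3LYP-D3(BJ)/def2-SVP. For the step as a whole the calculation gives a reaction energy in electronic energy between the minima at the two ends of the path at ωB97M-V/def2-TZVP//B3LYP-D3(BJ)/def2-SVP in the gas phase that comes to -23.6 kcal/mol. The surroundings come next: going from the gas phase to the SMD (solvation model based on density) continuum model of acetonitrile at B3LYP-D3(BJ)/def2-SVP, in electronic energy, lowers the barrier, counted from the reactant at its lowest located minimum, by 1.3 kcal/mol. In the same terms, going from the gas phase to the SMD (solvation model based on density) continuum model of toluene at B3LYP-D3(BJ)/def2-SVP, in electronic energy, moves the barrier, counted from the reactant at its lowest located minimum, by 1.0 kcal/mol, which counts as about the same. Finally the method itself is varied: keeping the structures of the saddle point and of the minima on both sides as B3LYP-D3(BJ)/def2-SVP gave them, the barrier in electronic energy above the minimum at the reactant end of the path in the gas phase is 13.0 kcal/mol at B3LYP-D3(BJ)/def2-SVP, 12.1 kcal/mol at B3LYP/6-31G(d), 13.7 kcal/mol at B3LYP-D3(BJ)/def2-TZVP, 15.0 kcal/mol at ωB97X-D/def2-TZVP and 13.8 kcal/mol at ωB97M-V/def2-TZVP. The blind forecast of 19.0 kcal/mol for the barrier in electronic energy above the minimum at the reactant end of the path at ωB97M-V/def2-TZVP//B3LYP-D3(BJ)/def2-SVP in the gas phase came out 5.2 kcal/mol too high.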